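A: The forecaster thought at once of a hydrogen handed over within a ring of four atoms. The reactant is `C[C:4]1([OH:1])CCC[CH2:6]1`. The product is `C[C:4](CCC[CH3:6])=[O:1]`.

B: What do the drawings alone say?

A: In the reactant H1 is bonded to O1, and O1 and C6 are both bonded to C4. C4 and C6 belong to a five-membered ring. In the product the ring is open. Between the two drawings O1-H1 breaks, C4-C6 breaks and C6-H1 forms. The reacting atoms are O1, H1, C6 and C4.

B: How did the forecaster go from there to a barrier?

A: The forecaster reasoned that H1 would have to bridge two atoms that hang on the same carbon. It expected awkward angles and poor overlap in so small a ring, and it expected the transfer to be very costly for that reason. The forecaster judged that the methyl group on C4 would help only a little.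

B: And the look of the transition state?

A: The forecaster argued that the bonds given up and the bonds won should nearly balance in energy. From that balance it expected a central transition state. It pictured H1 between its two partners, and it expected H1 to sit somewhat closer to oxygen than to carbon.

B: Now whose calculation is this?

A: That comes next, in full.

The data set of Grambow, Pattanaik and Green gives the saddle point and the energies at ωB97X-D3/def2-TZVP: enthalpies in the gas phase, each side as the set optimised it. Ours, at B3LYP-D3(BJ)/def2-SVP on the set's geometries, are the bond orders (Wiberg, IAO basis), the IAO charges and any energy named at that level. The set checked that the motion of the imaginary mode fits the bonds that change, and it reports no path followed down from the saddle point.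

B: Geometry before energies, please. Where is H1?

A: The saddle point shows C6-H1 at 1.38 Å and O1-H1 at 1.32 Å and C4-C6 at 1.98 Å at the transition state. For reference, the calculation gives O1-H1 at 0.96 Å in the reactant and C4-C6 at 1.53 Å.

B: And the new bond once it is made?

A: The calculation gives C6-H1 at 1.09 Å in the product.

B: How far has each bond come in bond order?

A: On the two bonds to H1: C6-H1 stands at 29% of its change in bond order at the transition state, and O1-H1 stands at 71% of its change in bond order. On the ring bond: C4-C6 stands at 56% of its change in bond order. Over all three, the three forming and breaking bonds have made 52% of their change in bond order on average.

B: Is there a comparison of the ring bond with the new bond?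

A: Yes: at the transition state, C4-C6 is further along than C6-H1.

B: What about the charges on the two atoms that part?

A: At the saddle point the calculation puts 0.37 e on C4 at the transition state and -0.42 e on C6.

B: How high is the climb?

A: The calculation gives a 75.6 kcal/mol barrier above the reactant.

B: And the balance of the two sides?

A: The calculation gives a reaction energy that comes to 0.5 kcal/mol. For the way back it gives a reverse barrier above the product that comes to 75.1 kcal/mol.

B: Then the verdicts, item by item. The barrier?

A: On the barrier: the blind forecast of 76.0 kcal/mol for the barrier came out 0.4 kcal/mol too high, which counts as a hit.

B: The position of the transition state?

A: On the position: the blind forecast that the transition state would be central holds: this is a central transition state.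

B: The two lengths?

A: On the forming bond: the blind forecast of 1.38 Å for C6-H1 at the transition state came out exactly right, which counts as a hit. On the breaking bond to oxygen: the forecast of 1.22 Å for O1-H1 came out 0.10 Å too short, which counts as a hit.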